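`O=c1o[cH:5][cH:1][c:3](-c2ccccc2)[cH:4]1.FC(F)(F)[C:7]#[CH:8]>>O=C1O[C@@H:5]2[CH:1]=[C:3](c3ccccc3)[C@H:4]1[C:7](C(F)(F)F)=[CH:8]2`

`O=c1o[cH:5][cH:1][c:3](-c2ccccc2)[cH:4]1.CO[C:7]#[CH:8]>>CO[C:7]1=[CH:8][C@@H:5]2OC(=O)[C@H:4]1[C:3](c1ccccc1)=[CH:1]2`

Taken from left to right as drawn, the one reaction is a Diels-Alder reaction of a 2-pyrone with an alkyne and so is the other.

The one change between the two drawings is the group on C7: the trifluoromethyl member carries a trifluoromethyl group there, the methoxy member a methoxy group. On the left-hand side of each reaction stand two molecules. One is the same pyrone in both, a ring holding the ring oxygen and the carbonyl carbon, with a phenyl group on C3. The other is a terminal alkyne, with the changed group on C7 and a hydrogen on C8. On the right-hand side stands one molecule, a bridged bicyclic lactone. Its carbon ring has six members. The new bonds are the same in both members: C4-C7 and C5-C8, two carbon-carbon single bonds that tie the two alkyne carbons to the two pyrone carbons on either side of the lactone unit. No bond between any two atoms is gone as drawn. The rest of the change lies in the multiple bonds: C7-C8 is triple on the left and double on the right, C1-C5 drops to a single bond, C4-C3 drops to a single bond, and C3-C1 rises to a double bond. The changed group sits directly on C7, an atom whose bonds change, on both sides: on the left on an alkyne carbon, on the right on a ring alkene carbon whose neighbours are C4 and C8.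

The same structures, those optimised in the gas phase, are used in both media; either member's reaction energy is a difference between the separate, relaxed molecules of the two sides: right-hand side less left-hand side; only the medium changes; the reaction energies stay electronic and at B3LYP-D3(BJ)/def2-SVP; which member has the lower, that is the more negative, reaction energy is said only for differences above 1.0 kcal/mol.

In the gas phase the trifluoromethyl member shows a reaction energy of -45.3 kcal/mol, the methoxy member one of -48.7 kcal/mol: the methoxy member is lower in reaction energy by 3.4 kcal/mol.

The reaction energies in a conductor-like polarizable continuum model of toluene are -44.5 kcal/mol (the trifluoromethyl member) and -47.4 kcal/mol (the methoxy member); the difference comes to 2.9 kcal/mol, and the lower value belongs to the methoxy member.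

Subtracting the trifluoromethyl member's reaction energy from the methoxy member's gives the energy of a formal exchange: the methoxy member's reaction forwards, the trifluoromethyl member's backwards.

From the gas phase to the conductor-like model of toluene, +0.8 kcal/mol is the shift of the trifluoromethyl member's reaction energy and +1.3 kcal/mol that of the methoxy member's; that takes the difference from -3.4 kcal/mol to -2.9 kcal/mol: a change of 0.5 kcal/mol.

For 533 pairs from 315 reactions of the class, 0.3 kcal/mol is the median size of a difference's change, 1.1 kcal/mol that of a reaction energy's shift; in eight pairs out of ten the change is 0.5 kcal/mol or less; for the 414 pairs that can be ranked in the gas phase, the ranking in the conductor-like model of toluene is the same in 395, reversed in none and too close to call in 19; that count includes this pair.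

For one more pair from the class, take the difference in the conductor-like model of toluene to be its value in the gas phase: within 0.5 kcal/mol of that value eight times out of ten; the ranking is kept in 395 of 414 ranked pairs; one reaction energy alone shifts by 1.1 kcal/mol in the median, at least double the 0.3 kcal/mol of a difference; what is measured is the change of medium, not the error of the continuum model.

The rule, applied to this pair, misses by 0.5 kcal/mol, within the 0.5 kcal/mol allowed; in the gas phase as in the conductor-like model of toluene, the lower reaction energy belongs to the methoxy member.

How often such an estimate holds was counted on some computed cases of the class; for further cases it may hold less often.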